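I start with what is drawn. There are two six-membered rings, `C[C:1]1=[C:3](c2c(F)c(F)c(F)c(F)c2F)[CH2:4][C:9](=O)[O:7][CH2:5]1` and `CC(=O)O[C:3]1=[C:1](C)[CH2:5][O:7][C:9](=O)[CH2:4]1`. Both have a methyl group on C1, and C1 is double-bonded to C3. The one difference is the group on C3. The pentafluorophenyl member has a pentafluorophenyl ring there. The acetoxy member has an acetoxy group there, bonded through its oxygen.

Now the reacting atoms. The ring has to open in two places. C4-C9 breaks. C5-O7 breaks. C9 departs with O7 and its carbonyl oxygen as carbon dioxide, and O7-C9 rises to a double bond. C4-C3 rises to a double bond. C1-C5 rises to a double bond. C3-C1 drops to a single bond. The carbon skeleton ends as a diene: `C=C(C)C(=C)c1c(F)c(F)c(F)c(F)c1F` in the one member and `C=C(C)C(=C)OC(C)=O` in the other.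

I place the change, then. The varied group is on neither breaking bond. It stands on C3, a reacting atom, and C3 is the neighbour of C4.

What could be said from the structures alone? The forecaster pictured a transition state with positive charge over C5, C1 and C3. It reasoned that the lone pair on the acetoxy oxygen would feed that charge. It thought that the pentafluorophenyl group would pull against that charge. The forecaster expected the acetoxy member to have the lower barrier, and it guessed a size for the gap.

Now the energies. Barriers are counted from the reactant at its lowest located minimum; unless something else is named they are given in electronic energy, in the gas phase, at ωB97M-V/def2-TZVP//B3LYP-D3(BJ)/def2-SVP. The ordering of the two members comes to this: the blind forecast that the acetoxy member would have the lower barrier holds: the barrier in electronic energy above the reactant at its lowest located minimum at ωB97M-V/def2-TZVP//B3LYP-D3(BJ)/def2-SVP in the gas phase for the acetoxy member, 44.5 kcal/mol, is lower than that for the pentafluorophenyl member, 49.3 kcal/mol. Next, the distance between them. The barrier in electronic energy above the reactant at its lowest located minimum at ωB97M-V/def2-TZVP//B3LYP-D3(BJ)/def2-SVP in the gas phase of the pentafluorophenyl member lies 4.8 kcal/mol above that of the acetoxy member. The blind forecast of 2.0 kcal/mol for the gap by which the acetoxy member would lie below the other, both barriers taken in electronic energy above the reactant at its lowest located minimum at ωB97M-V/def2-TZVP//B3LYP-D3(BJ)/def2-SVP in the gas phase, came out 2.8 kcal/mol too small.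

I go to the transition states and take the breaking bonds one at a time. Bond orders are Wiberg bond orders in the IAO basis, at B3LYP-D3(BJ)/def2-SVP. C4 is the neighbour of C3, and I take C4-C9 now. The share of its change in bond order that C4-C9 has made at the transition state of the pentafluorophenyl member, 37%, is larger than that at the transition state of the acetoxy member, 31%.

C5 stands two bonds from C3. I take C5-O7 then, and for each member I compare the two breaking bonds. C5-O7 is further along than C4-C9 at the transition state of the acetoxy member, and C5-O7 is further along than C4-C9 at the transition state of the pentafluorophenyl member.

Now I set the members side by side. The two members are about the same in the mean share of their change in bond order that the two breaking bonds have made and the share of its change in bond order that C5-O7 has made, all at the transition state.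

How evenly do the two breaking bonds move? The synchronicity at the transition state of the acetoxy member, 0.61, is smaller than that at the transition state of the pentafluorophenyl member, 0.68.

Where on the path does the saddle point stand? The transition state is central in both members.

Then the end of the step, with the diene and carbon dioxide apart. The reaction energy in electronic energy between the separate, relaxed molecules of the two sides at ωB97M-V/def2-TZVP//B3LYP-D3(BJ)/def2-SVP in the gas phase for the acetoxy member, 2.9 kcal/mol, and that for the pentafluorophenyl member, 3.4 kcal/mol, are about the same.

I make one last comparison of barriers. The barrier in electronic energy above the reactant at its lowest located minimum at B3LYP-D3(BJ)/def2-SVP in the gas phase for the pentafluorophenyl member, 42.8 kcal/mol, is higher than that for the acetoxy member, 39.4 kcal/mol.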